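The bromo member: `C/[CH:9]=[CH:1]/Br.O=[N+]([O-])c1ccc([C:5](=[O:6])[O:10][OH:3])cc1>>C[C@H:9]1[C@H:1](Br)[O:3]1.O=[N+]([O-])c1ccc([C:5]([OH:6])=[O:10])cc1`

The trifluoromethyl member: `C/[CH:9]=[CH:1]/C(F)(F)F.O=[N+]([O-])c1ccc([C:5](=[O:6])[O:10][OH:3])cc1>>C[C@H:9]1[C@H:1](C(F)(F)F)[O:3]1.O=[N+]([O-])c1ccc([C:5]([OH:6])=[O:10])cc1`

The pair shown is made of two reactions of a single class: from left to right as drawn, an epoxidation of an alkene by a peracid (the Prilezhaev reaction) each time.

Same in the bromo member and the trifluoromethyl member: the peracid on the left-hand side, the carboxylic acid on the right-hand side, and every bond change. In the peracid, C5 has a double bond to O6 and a single bond to O10, and a chain runs from O10 through O3 to H3. Its partner on the left is an alkene with a double bond between C9 and C1 and a methyl group on C9. On the right, two carbons and one oxygen make up a three-membered ring, an epoxide, and the acid is the second product.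

Bonds the right-hand side has and the left-hand side lacks: C9-O3 and C1-O3, which close the ring, and H3-O6, the new O6-H3 link of the acid. Gone: O3-H3 and O3-O10. C9-C1 drops to a single bond. O10-C5 rises to a double bond. C5-O6 drops to a single bond.

The one group that is changed sits on C1: a bromine atom in the bromo member, a trifluoromethyl group attached through its carbon in the trifluoromethyl member. On the left-hand side, C1 is an atom of the alkene double bond. On the right-hand side, C1 is a ring carbon bonded to O3 and C9. So on both sides the group stands directly on an atom whose bonds change.

Only the kind of energy changes; level and medium stay B3LYP-D3(BJ)/def2-SVP and the gas phase; either member's reaction energy is a difference between the separate, relaxed molecules of the two sides: right-hand side less left-hand side; which member has the lower, that is the more negative, reaction energy is said only for differences above 1.0 kcal/mol; the four numbers rest on the structures optimised at B3LYP-D3(BJ)/def2-SVP, on which the harmonic frequencies are computed at the same level; the zero-point-corrected energy of a molecule is its electronic energy together with what its harmonic vibrations hold at absolute zero. The bromo member's reaction energy in electronic energy amounts to -51.1 kcal/mol, the trifluoromethyl member's to -49.3 kcal/mol: the bromo member is lower in reaction energy by 1.8 kcal/mol. The reaction energies in the zero-point-corrected energy are -49.5 kcal/mol (the bromo member) and -47.8 kcal/mol (the trifluoromethyl member); the bromo member's reaction energy is the lower of the two, by 1.7 kcal/mol. Run the trifluoromethyl member's reaction forwards and the bromo member's backwards, on paper: the energy of that exchange is the trifluoromethyl member's reaction energy less the bromo member's. The bromo member's reaction energy shifts by +1.6 kcal/mol between electronic energy and the zero-point-corrected energy; the trifluoromethyl member's shifts by +1.5 kcal/mol; the difference between the two changes by 0.1 kcal/mol, from +1.8 kcal/mol to +1.7 kcal/mol. From 412 reactions of this class 570 pairs were formed and counted: one reaction energy shifts by 1.5 kcal/mol and a pair's difference by 0.1 kcal/mol (median sizes); in eight pairs out of ten the difference changes by 0.2 kcal/mol at most; 314 pairs can be ranked in electronic energy, and in the zero-point-corrected energy the ranking is unchanged in 288, reversed in none and lost, as too close, in 26; that count includes this pair. For a pair of the class that was not counted, carry the difference in electronic energy over unchanged; eight times out of ten the difference in the zero-point-corrected energy lies within 0.2 kcal/mol of that; in 288 of the 314 ranked pairs the lower member stays the same; one reaction energy alone shifts by 1.5 kcal/mol in the median, at least double the 0.1 kcal/mol of a difference; the counts compare one setting with the other and give no verdict on the harmonic treatment. The rule, applied to this pair, misses by 0.1 kcal/mol, within the 0.2 kcal/mol allowed; the bromo member stays the lower member, in electronic energy and in the zero-point-corrected energy.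

How often such an estimate holds was counted on some computed cases of the class; for further cases it may hold less often.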